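The bonds to be made and broken are read off the drawn reaction, `CC[CH:9]=[N+:4]=[N-:8].c1cc(C[C:7]#[CH:6])co1>>CC[C@@H:9]1[N:4]=[N:8][CH:6]=[C:7]1Cc1ccoc1`. The step drawn here, read from left to right, is a 1,3-dipolar cycloaddition of a diazo compound to an alkyne. C9-C7 and N8-C6 are the two new bonds on the product side. No atom leaves either molecule, and no connection between atoms is gone; C9-N4 drops to a single bond and C7-C6 drops to a double bond. On the left stand two molecules. The diazo compound `CC[CH:9]=[N+:4]=[N-:8]` is built on a chain of C9, N4 and N8: C9 carries an ethyl group and one hydrogen, N4 bears a positive formal charge and the terminal N8 a negative one. The alkyne `[CH:6]#[C:7]Cc1ccoc1` is terminal: C6 carries one hydrogen, and C7 carries a methylene group that links it to a furan ring, at a ring carbon with no bond to the ring oxygen. On the right stands one molecule without formal charges, `CC[C@@H:9]1[N:4]=[N:8][CH:6]=[C:7]1Cc1ccoc1`, with a five-membered ring of C9, N4, N8, C6 and C7. In that ring a double bond joins N4 to N8 and another joins C6 to C7. C9 bears four different substituents, the ethyl group, the hydrogen, N4 and C7, and is drawn as a stereocentre. One set of geometries, optimised at B3LYP-D3(BJ)/def2-SVP, serves both levels; reaction energies are differences between the separate, relaxed molecules of the two sides; all energies are electronic energies in the gas phase. This step's reaction energy reads -58.6 kcal/mol at B3LYP-D3(BJ)/def2-SVP and -60.4 kcal/mol at ωB97M-V/def2-TZVP: a shift of -1.8 kcal/mol. Among the 479 steps counted for this class, the median shift is -2.4 kcal/mol and eight of ten fall between -4.2 kcal/mol and -0.6 kcal/mol; this step is among those counted and lies inside that span. For a further step of this class, the estimate of the reaction energy at ωB97M-V/def2-TZVP is the value at B3LYP-D3(BJ)/def2-SVP less 2.4 kcal/mol, give or take 1.8 kcal/mol, as far as that span reaches from the median; it is the shift's spread that the margin measures: how near either level comes to the true value is another matter. Applied to this step, the rule turns -58.6 kcal/mol into -61.0 kcal/mol (less 2.4 kcal/mol); the calculation at ωB97M-V/def2-TZVP has -60.4 kcal/mol, a gap of 0.6 kcal/mol, inside the margin.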